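In the triazine ring of `[cH:2]1cn[c:6](-c2ccoc2)[n:9][n:1]1`, C6 carries the furan ring and stands between N9 and an unlabelled ring nitrogen, while C2 carries a hydrogen and is bonded to N1. N1 and N9 are bonded to each other, so a pair of nitrogens links C2 to C6. An unlabelled nitrogen and an unlabelled carbon complete the ring, and neither takes part in a bond that changes. In the alkyne `[CH:4]#[C:8]C(C)C`, C8 carries the isopropyl group and C4 carries a hydrogen. The reaction as drawn is `c1cc(-[c:6]2nc[cH:2][n:1][n:9]2)co1.CC(C)[C:8]#[CH:4]>>CC(C)[c:8]1[c:6](-c2ccoc2)nc[cH:2][cH:4]1.[N:9]#[N:1]`. As drawn, from left to right, this step is a Diels-Alder reaction of a triazine or pyridazine with an alkyne in which dinitrogen leaves in the same kinetic step. From the saddle point the path followed at this level leads down to the aromatic ring and dinitrogen and passes the bicyclic adduct's geometry without stopping at a minimum.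

The drawing pairs each alkyne carbon with a ring carbon: C2-C4 and C6-C8 are the new bonds. C2-N1 and N9-C6 are lost, and N1 and N9 leave as `N#N`. The ring that results from this exchange, like the one that went in, has six members. In the pyridine `CC(C)[c:8]1[cH:4][cH:2]cn[c:6]1-c1ccoc1`, the furan ring on C6 stands next to the isopropyl group on C8, and the hydrogens on C2 and C4 stand on neighbouring carbons.

In what follows, energies are given in electronic energy at B3LYP-D3(BJ)/def2-SVP in the gas phase and a barrier is counted from the complex of the two partners, unless something else is named; the bond orders are of Wiberg's kind, in the IAO basis and the charges are IAO charges. The distances to look at are those of C2-C4 and C6-C8 and those of the ring bonds C2-N1 and N9-C6. 1% of the way along the stretch of the path in which the bonds change, the electronic energy at B3LYP-D3(BJ)/def2-SVP in the gas phase lies 17.8 kcal/mol above the complex of the two partners; C2-C4 measures 2.36 Å (bond order 0.11), C6-C8 measures 2.67 Å (0.07), C2-N1 measures 1.34 Å (1.41), N9-C6 measures 1.36 Å (1.35).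

Where does the transition state lie? The transition state lies at 16% of the stretch of the path in which the bonds change. How high is it? The climb comes out as a 26.8 kcal/mol barrier at B3LYP-D3(BJ)/def2-SVP in the gas phase, in electronic energy, above the complex of the two partners. Beside it stands a 29.7 kcal/mol barrier at ωB97M-V/def2-TZVP//B3LYP-D3(BJ)/def2-SVP in the gas phase, in electronic energy, above the complex of the two partners. Is this saddle point early or late? Early or late is judged here by the bond orders: on average the four forming and breaking bonds have come 20% of their way at the transition state (early under 40%, late over 60%), which makes it early; the place on the way, in per cent of the stretch, is a second measure. How do C2-C4 and N9-C6 compare there? At the transition state, C2-C4 is further along than N9-C6.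

Do the bonds change together or one after the other? Along the path C2-C4 changes before C2-N1, and along the path C6-C8 changes before N9-C6. Along the path C2-N1 and N9-C6 change together. At what place on the path has each bond made half of its change? C2-C4 has made half of its change by 24% of the stretch of the path in which the bonds change, and C6-C8 has made half of its change by 36% of that stretch. C2-N1 has made half of its change by 68% of that stretch, and N9-C6 has made half of its change by 69% of that stretch. The path runs in two stages through a single transition state, with no minimum between them.

Attention then turns to C2 and C6, which carry the bonds to C4 and C8 as well as those to N1 and N9. 74% of the way along the stretch of the path in which the bonds change, the electronic energy at B3LYP-D3(BJ)/def2-SVP in the gas phase lies 19.4 kcal/mol below the complex of the two partners; C2-C4 measures 1.46 Å (bond order 1.14), C6-C8 measures 1.49 Å (1.07), C2-N1 measures 1.79 Å (0.57), N9-C6 measures 1.79 Å (0.56). The path goes on beyond the point at 74% of that stretch: the energy there is still 69.5 kcal/mol above the minimum at the product end of the path. The calculation gives a reaction energy of -88.9 kcal/mol at B3LYP-D3(BJ)/def2-SVP in the gas phase, in electronic energy, between the minima at the two ends of the path.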